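Which bonds have to be made and broken in `C/[N+:8]([CH2-:3])=[CH:2]/C#N.CO/[CH:7]=[CH:6]/C>>CO[C@@H:7]1[C@H:2](C#N)[N:8](C)[CH2:3][C@H:6]1C`? C2-C7 forms and C3-C6 forms, and those are the two new bonds. Nothing breaks outright. C7-C6 drops to a single bond, and C3-N8 is drawn as a single bond on both sides of the arrow.

What do you have on the left? One partner is a chain of three atoms: C3, N8 and C2. Look at its formal charges: N8 carries the plus and C3, a methylene end, carries the minus. N8 also bears a methyl group and is joined by a double bond to C2, and C2 bears the cyano group and one hydrogen. The other partner is an alkene, with C7 double-bonded to C6. C7 bears the methoxy group through its oxygen, C6 bears a methyl group, and each of these two carbons carries one hydrogen.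

Now, which end meets which? Read it off the product. C2, the ring carbon with the cyano group, is bonded to C7, the ring carbon with the methoxy group. The methylene carbon C3 is bonded to C6, the ring carbon with the methyl group. Walk round the product and you count five ring atoms: C7, C2, N8, C3 and C6, with N8 between C2 and C3. The chain supplies three of those atoms and the alkene supplies two. What has become of the formal charges? The product has none: N8 is a neutral amine nitrogen with three single bonds, to C2, to C3 and to its methyl group. The bonds to the cyano group, the methoxy group and the two methyl groups are not among those that change.

You are looking at one reaction step, and its transition state is endo. Endo and exo go by the alkene's methyl group here, and not by its ether group. How high is that step?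

Energies are electronic, at B3LYP-D3(BJ)/def2-SVP; the barrier is counted from the complex of the two partners; each number in a solvent rests on single points at the gas-phase geometries and is set against the gas phase; 0.5 kcal/mol or less counts as about the same. The calculation assigns this step a barrier of 8.8 kcal/mol in the gas phase. In acetonitrile the conductor-like model lowers the barrier by 0.2 kcal/mol and SMD lowers it by 0.2 kcal/mol: both count as about the same as in the gas phase. In toluene the conductor-like model leaves the barrier unchanged to the tenth of a kcal/mol and SMD leaves it unchanged to the tenth of a kcal/mol: both count as about the same as in the gas phase. In the conductor-like model the barrier comes out about the same in acetonitrile and in toluene: 0.2 kcal/mol apart. Charges are IAO charges. The labelled atoms are, as drawn, the chain atoms C2, N8 and C3 and the alkene carbons C6 and C7, and the bonds that change at them are C2-C7, C3-C6, C7-C6 and C3-N8. The labelled atoms bear 0.17 e less charge, whatever its sign, at the transition state than at the reactant end of the path. In every 100 steps computed alike whose labelled atoms bear over 0.10 e less charge, signs aside, at the transition state, acetonitrile in the conductor-like model lowers the barrier in 31, raises it in 32 and leaves it about the same in 37: this step belongs to the 37 with about the same barrier; in SMD acetonitrile leaves this step's barrier about the same.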